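When a ketene meets an unsymmetrical alkyne, which alkyne carbon ends up bonded to the carbonyl carbon?

The ketene is `O=[C:7]=[C:2](F)F`. C7 is the carbonyl carbon, joined to the oxygen by one double bond and to C2 by another, and C2 carries two fluorine atoms. The alkyne is `FC(F)[C:6]#[C:3]C(F)(F)F`. Its triple bond joins C6 and C3. C6 carries the difluoromethyl group, with one hydrogen and two fluorine atoms on the group's carbon, and C3 carries the trifluoromethyl group, with three fluorine atoms. The two ends of the triple bond differ by one atom: a hydrogen on one side, a fluorine on the other.

Each carbon of the ketene's reacting bond can pair with either alkyne carbon, and that gives a fork with two branches. On the heavier-group carbon to carbonyl carbon path the reaction runs as `O=[C:7]=[C:2](F)F.FC(F)[C:6]#[C:3]C(F)(F)F>>O=[C:7]1[C:2](F)(F)[C:6](C(F)F)=[C:3]1C(F)(F)F`. Here C7-C3 forms and C2-C6 forms, and the trifluoromethyl group stands on the ring carbon next to the carbonyl carbon. On the lighter-group carbon to carbonyl carbon path it runs as `O=[C:7]=[C:2](F)F.FC(F)[C:6]#[C:3]C(F)(F)F>>O=[C:7]1[C:2](F)(F)[C:3](C(F)(F)F)=[C:6]1C(F)F`. Here C7-C6 forms and C2-C3 forms, and the difluoromethyl group stands next to the carbonyl carbon.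

Both products are ketones with a four-membered ring. On both paths C2 keeps its two fluorine atoms, and C2-C7 drops to a single bond. The triple bond of the alkyne is drawn as a double bond in both products. Two bonds form on each path, and only the partners differ.

Three things are open. How far has each path come at its transition state? How high is each barrier? And do the two products differ in energy?

Start with the position of the saddle points. For the bonds that change, by bond order is meant the Wiberg bond order in the IAO basis, by charge the IAO charge, at B3LYP-D3(BJ)/def2-SVP. The transition state is early in both paths.

Next comes the height of the two passes. Here the level is ωB97M-V/def2-TZVP//B3LYP-D3(BJ)/def2-SVP in the gas phase, energies are told in electronic energy and a barrier is measured from the separated molecules, save where something else is named. Side by side, the barrier in electronic energy above the separated molecules at ωB97M-V/def2-TZVP//B3LYP-D3(BJ)/def2-SVP in the gas phase on the lighter-group carbon to carbonyl carbon path, 12.6 kcal/mol, and that on the heavier-group carbon to carbonyl carbon path, 13.2 kcal/mol, are about the same. Put as one gap, the barrier in electronic energy above the separated molecules at ωB97M-V/def2-TZVP//B3LYP-D3(BJ)/def2-SVP in the gas phase of the heavier-group carbon to carbonyl carbon path and that of the lighter-group carbon to carbonyl carbon path lie 0.6 kcal/mol apart, which counts as about the same. Can one of the two be named ahead of the other? The lighter-group carbon to carbonyl carbon path and the heavier-group carbon to carbonyl carbon path lie too close to name a winner.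

The two transition states can still be set next to each other, piece by piece of their structure. The two paths are about the same in the mean share of their change in bond order that the two forming bonds have made, the charge on C2, the charge on C7 and the synchronicity, all at the transition state. Within each path there are two new bonds. Which of them has come further? At the transition state of the heavier-group carbon to carbonyl carbon path, C7-C3 is further along than C2-C6. At the transition state of the lighter-group carbon to carbonyl carbon path, C7-C6 is further along than C2-C3.

The alkyne carbons C3 and C6 are the atoms that swap partners between the paths. What charges do they carry? The calculation has C3 with a charge of -0.06 e at the transition state of the heavier-group carbon to carbonyl carbon path and C6 with a charge of 0.04 e. The other saddle point has C6 with a charge of -0.01 e at the transition state of the lighter-group carbon to carbonyl carbon path and C3 with a charge of -0.01 e.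

What of the products? Both are ring ketones, and they differ in which ring carbon bears which group. The reaction energy in electronic energy between the separate, relaxed molecules of the two sides at ωB97M-V/def2-TZVP//B3LYP-D3(BJ)/def2-SVP in the gas phase on the lighter-group carbon to carbonyl carbon path, -73.0 kcal/mol, and that on the heavier-group carbon to carbonyl carbon path, -73.7 kcal/mol, are about the same.

And the barriers at the level of the geometries? The barrier in electronic energy above the separated molecules at B3LYP-D3(BJ)/def2-SVP in the gas phase on the lighter-group carbon to carbonyl carbon path, 6.9 kcal/mol, and that on the heavier-group carbon to carbonyl carbon path, 6.9 kcal/mol, are about the same.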